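`N#Cc1ccc([C:5](=[CH2:2])/[CH:4]=[CH:8]\[CH3:7])cc1`

A: Start with the bonds. H7-C7 breaks and H7-C2 forms: a hydrogen leaves the methyl carbon C7 and arrives at the methylene carbon C2, at the other end of the chain C7, C8, C4, C5, C2.

B: And the carbon skeleton between the two ends?

A: Read it off `N#Cc1ccc([C:5](=[CH2:2])/[CH:4]=[CH:8]\[CH3:7])cc1>>N#Cc1ccc(/[C:5]([CH3:2])=[CH:4]/[CH:8]=[CH2:7])cc1`. C7-C8 rises to a double bond, C8-C4 drops to a single bond, C4-C5 rises to a double bond, C5-C2 drops to a single bond. The aryl ring with its cyano group stays attached to C5 on both sides of the arrow.

B: So `C=C(/C=C\C)c1ccc(C#N)cc1` becomes `C=C/C=C(\C)c1ccc(C#N)cc1`, one molecule in and one molecule out. Where were the structures optimised?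

A: The saddle point and the two minima were optimised at B3LYP-D3(BJ)/def2-SVP, and each other level is a single point on those structures. As for conventions, what follows is electronic energy at B3LYP-D3(BJ)/def2-SVP in the gas phase wherever nothing else is named, with each barrier counted from the reactant at its lowest located minimum.

B: Then my question is how the height of this saddle point depends on the level named beside it. Begin with the version that keeps the basis set.

A: For that one, set against B3LYP-D3(BJ)/def2-SVP, B3LYP/def2-SVP//B3LYP-D3(BJ)/def2-SVP moves the barrier, counted from the reactant at its lowest located minimum, by 0.6 kcal/mol, which counts as about the same, both in electronic energy in the gas phase.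

B: Now the other basis set.

A: There, set against B3LYP-D3(BJ)/def2-SVP, B3LYP-D3(BJ)/6-31G(d)//B3LYP-D3(BJ)/def2-SVP raises the barrier, counted from the reactant at its lowest located minimum, by 1.4 kcal/mol, both in electronic energy in the gas phase.

B: And the remaining level?

A: For it, set against B3LYP-D3(BJ)/def2-SVP, M06-2X/6-31G(d)//B3LYP-D3(BJ)/def2-SVP raises the barrier, counted from the reactant at its lowest located minimum, by 3.5 kcal/mol, both in electronic energy in the gas phase.

B: Those are differences. What are the heights themselves, in that order of levels?

A: In the calculation, with the saddle point and the minima on both sides kept as optimised at B3LYP-D3(BJ)/def2-SVP, the barrier in electronic energy above the reactant at its lowest located minimum in the gas phase comes to 32.6 kcal/mol at B3LYP-D3(BJ)/def2-SVP, 31.9 kcal/mol at B3LYP/def2-SVP, 34.0 kcal/mol at B3LYP-D3(BJ)/6-31G(d) and 36.0 kcal/mol at M06-2X/6-31G(d).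

B: What about the two sides of the arrow against each other, same order?

A: The geometry's own level yields a reaction energy in electronic energy between the separate, relaxed molecules of the two sides at B3LYP-D3(BJ)/def2-SVP in the gas phase that comes to -3.3 kcal/mol. Next comes a reaction energy in electronic energy between the separate, relaxed molecules of the two sides at B3LYP/def2-SVP//B3LYP-D3(BJ)/def2-SVP in the gas phase that comes to -5.0 kcal/mol. Then there is a reaction energy in electronic energy between the separate, relaxed molecules of the two sides at B3LYP-D3(BJ)/6-31G(d)//B3LYP-D3(BJ)/def2-SVP in the gas phase that comes to -2.9 kcal/mol. The list closes with a reaction energy in electronic energy between the separate, relaxed molecules of the two sides at M06-2X/6-31G(d)//B3LYP-D3(BJ)/def2-SVP in the gas phase that comes to -2.3 kcal/mol.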